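`[Au+:5]<-1(<-[P:4](c2ccccc2)(c2ccccc2)c2ccccc2)<-[C:3](#[C:2]1C)c1cc(ccc1[NH2:1])-c1oc(SCc2ccccc2)nn1`

The organic partner is an aryl alkyne, held side-on by gold, Au5, through its carbons C3 and C2: `[Au+:5]<-1(<-[P:4](c2ccccc2)(c2ccccc2)c2ccccc2)<-[C:3](#[C:2]1C)c1cc(ccc1[NH2:1])-c1oc(SCc2ccccc2)nn1>>[Au:5](<-[P:4](c1ccccc1)(c1ccccc1)c1ccccc1)[C:3]1c2c(ccc(c2)-c2oc(nn2)SCc2ccccc2)[NH2+:1][C:2]=1C`. What happens here is the attack of an ortho heteroatom on an aryl alkyne bound to gold. The heteroatom here is the amino nitrogen N1, on the ring carbon beside the one that carries C3, while C2 carries a methyl group. The same benzene ring bears an oxadiazole, and a sulfur atom joins that oxadiazole to a benzyl group; neither unit takes part in the change drawn here. The origin of energies and coordinates is OrbMol v2 (a neural network potential). An arrow in the drawing marks a ligand atom that lends electrons to the metal, and arrows from neighbouring carbons stand for one side-on hold. In the starting complex Au5 holds triphenylphosphine, attached through P4, and the metal sits between that phosphorus and the alkyne. By the drawing, C2-N1 forms, and Au5-C2 breaks. The new ring holds N1, C2, C3 and the benzene carbons that join C3 to N1, the frame of an indole, with Au5 on C3 and N1 still carrying its hydrogens.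

The drawing gives only the ends of the step, and the account follows the starting form, the top of the barrier and the final form. How far apart are N1 and C2 at the crest, and how far has gold let go of C2 by then? C2-N1 moves from 2.31 Å at the top of the barrier to 1.53 Å in the final form. Au5-C2 goes from 2.30 Å through 2.84 Å at the top of the barrier to 3.12 Å. Does gold settle onto C3 alone, and how far does it swing on the way? Au5-C3 passes from 2.28 Å in the starting form to 2.11 Å at the top of the barrier and to 2.07 Å in the final form. In the starting form the angle Au5-C3-C2 is 75°, at the top of the barrier 112°, in the final form 132°. Does the alkyne unit keep its triple bond up to the crest? C3-C2 goes from 1.23 Å through 1.26 Å at the top of the barrier to 1.33 Å. Does the line through phosphorus, gold and carbon hold once the ring has begun to form? The angle P4-Au5-C3 is 170° both at the top of the barrier and in the final form.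

What does the passage cost, and on which side of the start does it end? OrbMol v2 aims to copy ωB97M-V/def2-TZVPD; a small network taught at that level on similar steps corrected its electronic energies. The system is a singly charged cation, taken without a counterion. The scale is gas-phase electronic energy, from the starting minimum. The step climbs a 16.6 kcal/mol barrier. The barrier comes from a single starting conformer. Counted from the start, the final form is 1.8 kcal/mol lower. The indole frame then faces an activation barrier of 18.4 kcal/mol for the way back. The electronic energies hold no zero-point energy.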